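`FC(F)(F)[C@H:3]([CH2:5][CH:2]=[CH2:1])[CH:7]=[CH2:8]`

A trifluoromethyl group and one hydrogen sit on C3, which is a stereocentre as drawn. The same carbon bears two further arms: a vinyl group made of C7 and C8, and an allyl group made of C5, C2 and C1. The step as drawn is `FC(F)(F)[C@H:3]([CH2:5][CH:2]=[CH2:1])[CH:7]=[CH2:8]>>FC(F)(F)/[CH:3]=[CH:7]/[CH2:8][CH2:1][CH:2]=[CH2:5]`. As drawn, from left to right, this step is a Cope rearrangement.

What is the reactant? It is an open chain of six carbons, in the order C1, C2, C5, C3, C7, C8, with a double bond at each end. C1 and C8 are its two methylene ends, and the trifluoromethyl group is its one branch. Neither side of the step has a ring as drawn.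

Which bonds change? The two ends of the chain join: C1-C8 forms. In the middle of the chain, C5-C3 breaks. C2-C5 rises to a double bond, and C3-C7 rises to a double bond. C1-C2 drops to a single bond, and C7-C8 drops to a single bond. At the saddle point of the calculation, the six reacting atoms form a ring with the shape of a boat.

Do any other bonds take part? Each reacting carbon keeps its hydrogens, and the three fluorines stay on their carbon.

What is new in the product? The methylene groups C1 and C8 are now bonded to each other in the middle of an open chain. C5 has become a methylene end, doubly bonded to C2. C3 is no longer a stereocentre: it bears the trifluoromethyl group and one hydrogen on a double bond to C7, drawn with the trifluoromethyl group trans to C8.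

Counted from the reactant at its lowest located minimum: electronic energies, gas phase, geometries from B3LYP-D3(BJ)/def2-SVP throughout. 39.1 kcal/mol at B3LYP-D3(BJ)/def2-SVP, 46.8 kcal/mol at ωB97M-V/def2-TZVP: this step's barrier moves by +7.7 kcal/mol between the two. In its class, 506 steps computed alike, the same change comes to +7.2 kcal/mol in the median and to between +5.5 kcal/mol and +9.3 kcal/mol in eight of ten: this step lies inside that span. What to allow for on a next step of this class computed alike: 2.1 kcal/mol around the barrier at B3LYP-D3(BJ)/def2-SVP with the class's median added, as in eight of ten or more of these steps. This step's own sum, 46.3 kcal/mol, misses its barrier at ωB97M-V/def2-TZVP by 0.5 kcal/mol: within the allowance.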